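`COC(=O)[N-:3]/[N+:2](C)=[N:7]/C.C1CC1[C:4]#[CH:6]`

The bonds to make and break stand in the drawing, with N7-C4 and N3-C6 as the two new ones: `COC(=O)[N-:3]/[N+:2](C)=[N:7]/C.C1CC1[C:4]#[CH:6]>>COC(=O)[N:3]1[N:2](C)[N:7](C)[C:4](C2CC2)=[CH:6]1`. The step drawn here, read from left to right, is a 1,3-dipolar cycloaddition of an azimine to an alkyne. The azimine `C/[N:7]=[N+:2](\C)[N-:3]C(=O)OC` is an open chain of three nitrogens, N3, N2 and N7. N3 is the end with the formal negative charge, and it bears a methoxycarbonyl group. N2 is the middle atom; it holds the formal positive charge and a methyl group. N7 is the other end, joined to N2 by a double bond and carrying a methyl group of its own. The alkyne `[CH:6]#[C:4]C1CC1` is a terminal one: C6 bears a hydrogen and C4 bears a cyclopropyl group. N7 bonds to C4, the carbon with the cyclopropyl group, and N3 bonds to C6, the carbon with the hydrogen. N7-N2 drops to a single bond, and C4-C6 goes from a triple bond to a double bond. No bond is drawn as breaking. The product `COC(=O)N1C=C(C2CC2)N(C)N1C` is a neutral five-membered ring of three nitrogens and two carbons, with both formal charges gone. Each barrier stands above the separated molecules; one level serves throughout, B3LYP-D3(BJ)/def2-SVP, and the energies are electronic; every structure stays as optimised in the gas phase; a solvent model changes the energy alone. For this step the calculation gives a barrier of 12.5 kcal/mol in a conductor-like polarizable continuum model of acetonitrile and of 11.7 kcal/mol in the SMD (solvation model based on density) continuum model of acetonitrile; the shift with the change of model is -0.8 kcal/mol. In the class as counted, 418 steps, the barrier shifts by a median of -1.0 kcal/mol, in eight of ten steps by -1.5 kcal/mol to -0.5 kcal/mol; this step is one of the counted; it lies within that span. For a further step that belongs to this class, take 1.0 kcal/mol off its barrier in the conductor-like model of acetonitrile to estimate the one in the SMD model of acetonitrile; that estimate has a margin of 0.5 kcal/mol, the farthest that the span runs from its median; such a margin leaves each model's own error aside. With this step's own numbers the rule reads 12.5 kcal/mol less 1.0 kcal/mol, or 11.5 kcal/mol; computed in the SMD model of acetonitrile, the barrier is 11.7 kcal/mol; the two lie 0.2 kcal/mol apart, inside the margin; the barrier in the conductor-like model of acetonitrile, left as it is, lies 0.8 kcal/mol from the value computed in the SMD model of acetonitrile.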